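The step as drawn: `C[C@@:5]1(CC#N)[CH2:1][CH:3]=[N:8]1>>C/[C:5](CC#N)=[N:8]\[CH:3]=[CH2:1]`. I start on the left. C5 carries a methyl group and a cyanomethyl group, and inside the ring it is bonded to C1 and N8. C1 is a methylene carbon, and its other ring neighbour is C3. C3 bears one hydrogen and a double bond to N8. The ring on the left holds four atoms. C5 is also drawn as a stereocentre.

Now the right side. The ring is gone. The four atoms form an open chain, in the order C1, C3, N8, C5. C1 is a terminal methylene, double-bonded to C3. C3 is singly bonded to N8, and N8 is double-bonded to C5. The methyl and cyanomethyl groups stay on C5, and the cyano group is drawn alike on both sides.

So I can write down the changes. C1-C5 breaks. C1-C3 rises to a double bond. N8-C5 rises to a double bond. C3-N8 drops to a single bond. I commit to that list.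

As drawn, from left to right, this step is a four-electron ring opening of a 1-azetine.

What stays open is how the energy runs along this path, and I take it in order. I need numbers now, so I fix the conventions. The setting, unless another is named: electronic energy, B3LYP-D3(BJ)/def2-SVP, the gas phase, with a barrier measured from the minimum at the reactant end of the path. By bond order is meant the Wiberg bond order in the IAO basis, by charge the IAO charge.

The bond to watch is C1-C5, the one that breaks. 26% into the stretch of the path in which the bonds change, the electronic energy at B3LYP-D3(BJ)/def2-SVP in the gas phase stands at 30.6 kcal/mol above the minimum at the reactant end of the path; C1-C5 is 2.00 Å long (bond order 0.77).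

Where does the transition state lie? The transition state is reached at 47% of the stretch of the path in which the bonds change.

How high does that point stand? The calculation gives a barrier of 36.6 kcal/mol above the minimum at the reactant end of the path, in electronic energy at B3LYP-D3(BJ)/def2-SVP in the gas phase. Beside it stands a barrier of 40.4 kcal/mol above the minimum at the reactant end of the path, in electronic energy at ωB97M-V/def2-TZVP//B3LYP-D3(BJ)/def2-SVP in the gas phase.

How far has C1-C5 changed at that point? At the transition state the breaking bond stands at 48% of its change in bond order; under 40% counts as early and over 60% as late, so it is central; the per cent of the stretch measures something else, the place on the way. The path has a single stage.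

Then I return to C1-C5: 97% into the stretch of the path in which the bonds change, the electronic energy at B3LYP-D3(BJ)/def2-SVP in the gas phase stands at 18.1 kcal/mol above the minimum at the reactant end of the path; C1-C5 is 2.55 Å long (bond order 0.11). The path goes on beyond the point at 97% of that stretch: the energy there is still 25.0 kcal/mol above the minimum at the product end of the path. The step comes out with a -6.9 kcal/mol reaction energy between the minima at the two ends of the path, in electronic energy at B3LYP-D3(BJ)/def2-SVP in the gas phase.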